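`C[C@H:1]1[C:5](=O)[N:9](O)[CH2:3]1`

Student: If a paper quotes one barrier for the splitting of this four-membered lactam, how far does that number depend on the level named beside it?

Tutor: Begin with the ring of atoms in which the bonds change: C1, C5, N9 and C3. In the reactant `C[C@H:1]1[C:5](=O)[N:9](O)[CH2:3]1` these four atoms are joined in a cycle. C1 bears the methyl group, C5 is the carbonyl carbon, N9 bears the hydroxyl group, and C3 is the methylene carbon. The products are `C[CH:1]=[C:5]=O` and `O[N:9]=[CH2:3]`. Reading from one side to the other, C1-C3 breaks and N9-C5 breaks. C1-C5 rises to a double bond in the ketene fragment. C3-N9 rises to a double bond in the oxime fragment. At the saddle point the reacting atoms form a ring of four atoms, and every bond of that ring is among those that change.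

The saddle point and the minima on both sides of it were optimised at B3LYP-D3(BJ)/def2-SVP in the gas phase. The two other levels were then applied as single points on those same structures. That leaves three questions open. What does the change of level do to the barrier? How high is the barrier at each level? And what does the splitting cost between its two end points?

A convention comes before any energy: energies are given in electronic energy at B3LYP-D3(BJ)/def2-SVP in the gas phase, unless something else is named, and a barrier is counted from the minimum at the reactant end of the path.

Take the shifts one level after the other. For the splitting of this lactam, going from B3LYP-D3(BJ)/def2-SVP to M06-2X/def2-TZVP//B3LYP-D3(BJ)/def2-SVP, in electronic energy in the gas phase, raises the barrier, counted from the minimum at the reactant end of the path, by 2.6 kcal/mol. For the same splitting, going from B3LYP-D3(BJ)/def2-SVP to ωB97M-V/def2-TZVP//B3LYP-D3(BJ)/def2-SVP, in electronic energy in the gas phase, raises the barrier, counted from the minimum at the reactant end of the path, by 4.1 kcal/mol.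

Now the barriers themselves, in that order of levels. For the opening of the C1, C5, N9, C3 ring, with the saddle point and the minima on both sides kept as optimised at B3LYP-D3(BJ)/def2-SVP, the barrier in electronic energy above the minimum at the reactant end of the path in the gas phase comes to 63.2 kcal/mol at B3LYP-D3(BJ)/def2-SVP, 65.8 kcal/mol at M06-2X/def2-TZVP and 67.3 kcal/mol at ωB97M-V/def2-TZVP.

The reaction energies form a separate matter, taken between reactant and the pair of fragments. At the level of the geometry the calculation finds a 22.5 kcal/mol reaction energy in electronic energy between the minima at the two ends of the path at B3LYP-D3(BJ)/def2-SVP in the gas phase. Next stands a 22.2 kcal/mol reaction energy in electronic energy between the minima at the two ends of the path at M06-2X/def2-TZVP//B3LYP-D3(BJ)/def2-SVP in the gas phase. The third value is a 23.4 kcal/mol reaction energy in electronic energy between the minima at the two ends of the path at ωB97M-V/def2-TZVP//B3LYP-D3(BJ)/def2-SVP in the gas phase.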